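Before any calculation, I look at what sits on the carbons that have to react. The reaction as drawn is `Br/[CH:1]=[CH:4]/[CH:8]=[CH2:3].N#C[C:2](C#N)=[CH2:6]>>N#C[C:2]1(C#N)[C@H:1](Br)[CH:4]=[CH:8][CH2:3][CH2:6]1`. In the four-carbon partner, C1 carries the bromine and is double-bonded to C4, while C8 is double-bonded to C3, a plain methylene end. C4 and C8, in the middle of the chain, each carry one hydrogen. In the other partner, C2 carries both cyano groups and is double-bonded to C6, again a plain methylene end. Two bonds form: C1-C2 joins the carbon with the bromine to the carbon with the two cyano groups, and C3-C6 joins the two methylene ends. In the drawn product, C4-C1, C3-C8 and C6-C2 have dropped to single bonds, and C8-C4 has risen to a double bond. The product is a ring of six carbons, with the bromine and the two cyano groups on neighbouring ring atoms.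

As drawn, from left to right, this step is a Diels-Alder reaction.

At the saddle point, the reacting atoms form a ring of six atoms. That saddle point and the minima on both sides were optimised at B3LYP-D3(BJ)/def2-SVP, and every other level below is a single point on those structures. Two questions matter to me when I plan a step like this. How high is the barrier, and what is the energy balance between the two sides? Then, how far do those two numbers depend on the level used?

Unless the sentence names something else, read every energy as electronic energy at B3LYP-D3(BJ)/def2-SVP in the gas phase and every barrier as measured from the separated molecules.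

The step starts with a 6.0 kcal/mol barrier above the separated molecules, in electronic energy at B3LYP-D3(BJ)/def2-SVP in the gas phase. Its balance is a reaction energy that comes to -42.0 kcal/mol between the separate, relaxed molecules of the two sides, in electronic energy at B3LYP-D3(BJ)/def2-SVP in the gas phase.

What happens if I change the basis set alone? With B3LYP-D3(BJ)/6-31G(d), the step now has a 5.6 kcal/mol barrier above the separated molecules, in electronic energy at B3LYP-D3(BJ)/6-31G(d)//B3LYP-D3(BJ)/def2-SVP in the gas phase. Its balance is a reaction energy that comes to -42.1 kcal/mol between the separate, relaxed molecules of the two sides, in electronic energy at B3LYP-D3(BJ)/6-31G(d)//B3LYP-D3(BJ)/def2-SVP in the gas phase. Going from B3LYP-D3(BJ)/def2-SVP to B3LYP-D3(BJ)/6-31G(d)//B3LYP-D3(BJ)/def2-SVP, in electronic energy in the gas phase, moves the barrier, counted from the separated molecules, by 0.4 kcal/mol: the two values count as about the same.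

What comes next, back on the basis set of the geometry's own level? With B3LYP/def2-SVP, the step has a 16.2 kcal/mol barrier above the separated molecules, in electronic energy at B3LYP/def2-SVP//B3LYP-D3(BJ)/def2-SVP in the gas phase. For the two sides, it has a reaction energy that comes to -31.5 kcal/mol between the separate, relaxed molecules of the two sides, in electronic energy at B3LYP/def2-SVP//B3LYP-D3(BJ)/def2-SVP in the gas phase. Going from B3LYP-D3(BJ)/def2-SVP to B3LYP/def2-SVP//B3LYP-D3(BJ)/def2-SVP, in electronic energy in the gas phase, raises the barrier, counted from the separated molecules, by 10.2 kcal/mol.

What does a different functional on that same basis set give? With PBE0-D3(BJ)/def2-SVP, the step has a 4.2 kcal/mol barrier above the separated molecules, in electronic energy at PBE0-D3(BJ)/def2-SVP//B3LYP-D3(BJ)/def2-SVP in the gas phase. The balance is a reaction energy that comes to -51.7 kcal/mol between the separate, relaxed molecules of the two sides, in electronic energy at PBE0-D3(BJ)/def2-SVP//B3LYP-D3(BJ)/def2-SVP in the gas phase. Going from B3LYP-D3(BJ)/def2-SVP to PBE0-D3(BJ)/def2-SVP//B3LYP-D3(BJ)/def2-SVP, in electronic energy in the gas phase, lowers the barrier, counted from the separated molecules, by 1.8 kcal/mol.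

With ωB97M-V/def2-TZVP, whose functional and basis set both carry new names, the step meets a 13.8 kcal/mol barrier above the separated molecules, in electronic energy at ωB97M-V/def2-TZVP//B3LYP-D3(BJ)/def2-SVP in the gas phase. The two sides stand at a reaction energy that comes to -45.1 kcal/mol between the separate, relaxed molecules of the two sides, in electronic energy at ωB97M-V/def2-TZVP//B3LYP-D3(BJ)/def2-SVP in the gas phase. Going from B3LYP-D3(BJ)/def2-SVP to ωB97M-V/def2-TZVP//B3LYP-D3(BJ)/def2-SVP, in electronic energy in the gas phase, raises the barrier, counted from the separated molecules, by 7.8 kcal/mol.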